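Let me start from what the forecaster had. It could see the two sides of the reaction, the bonds that change, the level and the medium. It could not see a single number of the calculation. I look at the same drawing now. The step as drawn is `C/N=[CH:5]\[C:3](=[O:4])[NH:6]C>>[O+:4]#[C-:3].C/N=[CH:5]\[NH:6]C`.

On the left stands one open chain. C3 is a carbonyl carbon, double-bonded to O4. It is joined to C5, the imine carbon, and to N6, a nitrogen that carries a methyl group. On the right stand two molecules. One is carbon monoxide, made of C3 and O4. The other is a chain in which N6 is bonded straight to C5. So C3 leaves the chain. C3-C5 breaks. N6-C3 breaks. N6-C5 forms. Two bonds go and one arrives.

Now the forecaster's reasoning. The forecaster pictured a distorted triangle of C3, C5 and N6, with N6 partly bonded to both carbons. The forecaster reasoned that two strong bonds to C3 must break while only one new bond appears. It concluded that this should be among the costliest of unimolecular steps. That cost would set its figure for the barrier. The forecaster expected the electronic energy change to be uphill. It inferred that the transition state should lie toward the products, in a late position. C3-C5 should be strongly stretched there. N6-C3 should lengthen noticeably but stay largely intact since the nitrogen would bridge the two carbons.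

I turn to the calculation now. How high is the climb? Energies are given in electronic energy at M06-2X/def2-TZVP//B3LYP-D3(BJ)/def2-SVP in the gas phase, unless something else is named, and a barrier is counted from the minimum at the reactant end of the path. The calculation gives a barrier of 77.6 kcal/mol in electronic energy above the minimum at the reactant end of the path at M06-2X/def2-TZVP//B3LYP-D3(BJ)/def2-SVP in the gas phase. The blind forecast of 54.0 kcal/mol for the barrier in electronic energy above the minimum at the reactant end of the path at M06-2X/def2-TZVP//B3LYP-D3(BJ)/def2-SVP in the gas phase was 23.6 kcal/mol too low. The whole step carries a reaction energy in electronic energy between the minima at the two ends of the path at M06-2X/def2-TZVP//B3LYP-D3(BJ)/def2-SVP in the gas phase that comes to 6.5 kcal/mol.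

Now the geometry, bond by bond. I take the carbon chain link. The optimised structures have C3-C5 at 1.52 Å at the reactant end of the path and C3-C5 at 1.60 Å at the transition state. The forecast of 2.10 Å for C3-C5 was 0.50 Å too long. Next I go to the link between carbonyl carbon and nitrogen. Here the path runs from N6-C3 at 1.37 Å at the reactant end of the path to N6-C3 at 1.72 Å at the transition state. The forecast of 1.60 Å for N6-C3 was 0.12 Å too short, which counts as a hit. Then the new bond. The path passes through N6-C5 at 1.69 Å and reaches N6-C5 at 1.37 Å at the product end of the path.

Lengths alone leave me wanting bond orders and charges. Charges are IAO charges and bond orders are Wiberg bond orders in the IAO basis, at B3LYP-D3(BJ)/def2-SVP. The three bonds in the triangle stand at N6-C5 with a bond order of 0.61 at the transition state, C3-C5 with a bond order of 0.75 and N6-C3 with a bond order of 0.62. The carbonyl link comes with C3-O4 with a bond order of 1.99. The bond order of N6-C3 at the transition state, 0.62, is smaller than that of C3-C5, 0.75.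

What do the atoms carry? The departing carbon goes from C3 with a charge of 0.38 e at the reactant end of the path to C3 with a charge of 0.27 e at the transition state. The imine carbon goes from C5 with a charge of -0.04 e at the reactant end of the path to C5 with a charge of 0.09 e at the transition state. The nitrogen goes from N6 with a charge of -0.32 e at the reactant end of the path to N6 with a charge of -0.31 e at the transition state.

How far has each bond come? N6-C5 stands at 52% of its change in bond order, and N6-C3 stands at 50% of its change in bond order. C3-C5 stands at 22% of its change in bond order. On average the three forming and breaking bonds stand at 41% of their change in bond order. At the transition state, C3-C5 is less advanced than N6-C5, and at the transition state, C3-C5 is less advanced than N6-C3. As for the sequence, along the path N6-C3 changes before C3-C5. Along the path the bonds change in one stage. The blind forecast that the transition state would be late does not hold: the transition state is central.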